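What barrier does the step `CC1(NCC(=O)N2[C@H](C#N)CC[C@@H]2[C:7]#[CH:8])CCN(c2ccc(C(=O)O)cn2)CC1.Fc1ccc(C[N:1]=[N+:5]=[N-:3])cc1>>CC1(NCC(=O)N2[C@H](C#N)CC[C@@H]2[c:7]2[cH:8][n:1](Cc3ccc(F)cc3)[n:5][n:3]2)CCN(c2ccc(C(=O)O)cn2)CC1` face, and how long are C8-N1 and C7-N3 at its transition state?

The forecaster thought that the three azide nitrogens and the two alkyne carbons would close a five-membered ring in one step. The forecaster saw the drawings, the bonds that change, the method and what was asked, but no number. In the drawing, C7 and C8 are the alkyne carbons of the substrate, with the hydrogen on C8 and a ring carbon next to the amide nitrogen on C7. The azide chain of the fluorobenzyl azide runs N1, N5, N3, with the benzyl carbon on N1. The new bonds are C8-N1 and C7-N3. Read left to right, the step is a cycloaddition of an azide to a terminal alkyne that gives the 1,4-triazole.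

The forecaster judged that the alkyne would get only a mild inductive pull from the adjacent ring carbon. It assumed that the fluorobenzyl group would act as a simple alkyl substituent on the azide. The forecaster reasoned that the cost would come mostly from bending the linear azide and the alkyne and from disturbing the azide's delocalisation. It expected the barrier to resemble that of small alkyl azides with propyne-like alkynes. The forecaster pictured the large substrate holding the azide through weak attractions to its amine, amide or acid groups. It reasoned that some of that attraction should be lost at the saddle point, and it judged that this would nudge the barrier slightly upward.

The forecaster expected the forming bonds to differ in length at the transition state. It reasoned that the ring substituent on C7 would hinder its approach, whereas C8 should come in closer because it bears only hydrogen. It also thought that N1 would be the more electron-rich end of the azide and would pair well with the exposed terminal carbon. The forecaster concluded that C8-N1 should be the shorter forming bond and that C7-N3 should be the longer one.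

The origin of energies and structures is OrbMol v2 (a neural network potential). The potential stands in for ωB97M-V/def2-TZVPD. Geometries and energies both include a correction from a small network taught on similar steps at the potential's target DFT level. For the height of the step, values are gas-phase electronic energy, measured from the complex of both partners. The computation yields a barrier of 23.4 kcal/mol. The blind guess of 24.0 kcal/mol for the barrier lay 0.6 kcal/mol too high. For the overall change it returns a reaction energy that comes to -68.9 kcal/mol from start to end of the path. Only one starting conformer and arrangement of the partners was followed.

Now the bonds themselves, where GFN2-xTB supplied both the charges and the Wiberg bond orders. The forming bonds show a bond order of 0.27 for C8-N1 at the transition state and a bond order of 0.27 for C7-N3. Within the alkyne, the saddle point has a bond order of 2.57 for C8-C7. Within the azide, it has a bond order of 1.49 for N1-N5 and a bond order of 2.06 for N5-N3.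

The new ring closes with C8-N1 of length 1.35 Å at the product end and C7-N3 measuring 1.36 Å at the path's end. The computed saddle point shows a C8-N1 length of 2.13 Å. The guess of 2.08 Å for C8-N1 was 0.05 Å too short. For the other forming bond, the same structure has C7-N3 measuring 2.13 Å at the saddle. The forecast of 2.22 Å for C7-N3 proved 0.09 Å too long.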